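`COC(=O)[C:9]1=[C:4](c2ccccc2Cl)[N:8](C)[C:10](=[O:7])[C:2]1=[O:3]`

Two bonds have to be broken, N8-C10 and C10-C2, and both of them end at C10 in this reaction: `COC(=O)[C:9]1=[C:4](c2ccccc2Cl)[N:8](C)[C:10](=[O:7])[C:2]1=[O:3]>>COC(=O)[C:9](/[C:4](c1ccccc1Cl)=[N:8]/C)=[C:2]=[O:3].[C-:10]#[O+:7]`. The step drawn here, read from left to right, is a loss of carbon monoxide from a pyrrole-2,3-dione to an imidoylketene.

The starting molecule is built on a five-membered ring, closed through C9, C4, N8, C10 and C2. Inside that ring, C9 and C4 share the one carbon-carbon double bond. C9 carries a methyl ester group, and C4 carries an ortho-chlorophenyl group. N8 is a ring nitrogen with three neighbours: a methyl group, C4 and C10. C10 is an amide carbonyl carbon bearing O7, and C2 is a ketone carbon bearing O3, which places two carbonyl groups on neighbouring ring atoms. C10 has three neighbours in all: N8, C2 and O7.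

Cutting N8-C10 and C10-C2 opens the ring and frees C10 with O7 as a separate small molecule, `[C-:10]#[O+:7]`. In that molecule C10-O7 rises to a triple bond. The remaining atoms form an open chain running from N8 through C4 and C9 to C2. Along this chain, N8-C4 rises to a double bond, C9-C4 drops to a single bond, and C2-C9 rises to a double bond. New in the larger product, `C/[N:8]=[C:4](/[C:9](=[C:2]=[O:3])C(=O)OC)c1ccccc1Cl`, are two units. One is a ketene, in which C2 now has two neighbours, C9 and O3, each joined to it by a double bond, with the ester group on C9. The other is an imine, with the aryl group on its carbon C4 and the methyl group on its nitrogen N8.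

Both barriers are electronic energies in the gas phase, counted from the reactant at its lowest located minimum, on geometries from B3LYP-D3(BJ)/def2-SVP. The barrier of this step: 45.7 kcal/mol at B3LYP-D3(BJ)/def2-SVP; 40.8 kcal/mol at B3LYP-D3(BJ)/def2-TZVP; the move, -4.9 kcal/mol. For that change the class's median is -4.9 kcal/mol over 84 steps computed alike; eight of ten lie between -5.8 kcal/mol and -4.6 kcal/mol; this step lies inside that span. Add the class's median to a barrier at B3LYP-D3(BJ)/def2-SVP: in eight of ten or more of these steps the sum lay within 0.9 kcal/mol of the barrier at B3LYP-D3(BJ)/def2-TZVP; on a next step of the class allow for as much. For this step too the sum came within the allowance: 40.8 kcal/mol, 0.0 kcal/mol from its barrier at B3LYP-D3(BJ)/def2-TZVP.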